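The groups on and next to the reacting atoms can be read straight off the drawing: `C[N:6]1[C:8](=O)[CH2:1][C@H:9]1C=O>>C[N:6]=[C:8]=O.O=C[CH:9]=[CH2:1]`. As drawn, from left to right, this step is a [2+2] cycloreversion of a beta-lactam to an alkene and an isocyanate. The starting molecule, `C[N:6]1[C:8](=O)[CH2:1][C@H:9]1C=O`, is a four-membered lactam. Its nitrogen, N6, carries a methyl group, and its carbonyl carbon, C8, carries the lactam oxygen. C9 is a stereocentre with one hydrogen and a formyl group, and C1 is a methylene carbon with two hydrogens. The ring runs from N6 to C8, on to C1, on to C9 and back to N6. C1-C8 breaks and C9-N6 breaks. One product is methyl isocyanate, `C[N:6]=[C:8]=O`, in which N6-C8 rises to a double bond and C8 has a double bond to oxygen as well. The other product is the unsaturated aldehyde `[CH2:1]=[CH:9]C=O`, in which C1-C9 rises to a double bond. There, C1 is the methylene end and C9 stands between C1 and the aldehyde carbon. The geometries come from B3LYP-D3(BJ)/def2-SVP and stay the same at both levels; a reaction energy is the difference between the separate, relaxed molecules of the two sides; all energies are electronic energies in the gas phase. At M06-2X/def2-TZVP this step's reaction energy is 12.9 kcal/mol; at ωB97M-V/def2-TZVP it is 15.5 kcal/mol: the reaction energy shifts by +2.6 kcal/mol. Over 46 counted steps of this class, the shift has its median at +2.5 kcal/mol; +1.6 kcal/mol to +3.2 kcal/mol holds eight of ten; this step, one of those counted, lies inside that span. With a further step of this class in hand, the class's rule gives its reaction energy at ωB97M-V/def2-TZVP as the one at M06-2X/def2-TZVP plus 2.5 kcal/mol, give or take 0.9 kcal/mol, as far as that span reaches from the median; the margin is on the shift between the two levels alone, not on how accurate either level is. For this step the rule yields 12.9 kcal/mol plus 2.5 kcal/mol, that is 15.4 kcal/mol, where ωB97M-V/def2-TZVP gives 15.5 kcal/mol, 0.1 kcal/mol away, inside the margin.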